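In the reaction `C/[C:1]([CH3:6])=[C:5](\c1ccc(Br)cc1)[CH:4]=[O:9]>>C[C:1](=[CH2:6])/[C:5](c1ccc(Br)cc1)=[CH:4]\[OH:9]`, C1 carries two methyl groups, one of them C6, and is double-bonded to C5. C5 bears a para-bromophenyl group and the aldehyde carbon C4, which is double-bonded to O9. The drawing shows H6 moving from C6 to O9. The H6-C6 bond breaks and the H6-O9 bond forms, while C6-C1 rises to a double bond, C1-C5 drops to a single bond, C5-C4 rises to a double bond and C4-O9 drops to a single bond.

The step drawn here, read from left to right, is a [1,5] sigmatropic shift of hydrogen from a methyl group, cis to the carbonyl group, to the oxygen of an enone or enal, giving a dienol.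

The forecaster reasoned that the hydrogen had to travel between carbon and oxygen while the pi system reorganized and the chain twisted. It concluded that these demands would set the height of the barrier. The forecaster reasoned that trading the carbonyl double bond for a carbon-carbon double bond and a bond between oxygen and hydrogen would cost energy. It expected the conjugated diene bearing the aryl ring to recover part of that cost. The forecaster concluded that the dienol would lie above the aldehyde.

The question now is how high the climb is. Energies are given in electronic energy at ωB97M-V/def2-TZVP//B3LYP-D3(BJ)/def2-SVP in the gas phase and a barrier is counted from the reactant at its lowest located minimum, unless something else is named. For this hydrogen shift the calculation gives a 28.6 kcal/mol barrier above the reactant at its lowest located minimum, in electronic energy at ωB97M-V/def2-TZVP//B3LYP-D3(BJ)/def2-SVP in the gas phase. The blind forecast of 34.0 kcal/mol for the barrier in electronic energy above the reactant at its lowest located minimum at ωB97M-V/def2-TZVP//B3LYP-D3(BJ)/def2-SVP in the gas phase was 5.4 kcal/mol too high.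

That figure is bare electronic energy, and one saddle point can be quoted in several other kinds of energy. The first correction gives a 26.2 kcal/mol barrier above the reactant at its lowest located minimum, in electronic energy with zero-point energy at ωB97M-V/def2-TZVP//B3LYP-D3(BJ)/def2-SVP in the gas phase. The enthalpy of activation is the enthalpy of the saddle point minus that of the reactant: the electronic difference plus the zero-point and the thermal vibrational, rotational and translational contributions. Enthalpy then yields a 25.5 kcal/mol barrier above the reactant at its lowest located minimum, in enthalpy at ωB97M-V/def2-TZVP//B3LYP-D3(BJ)/def2-SVP in the gas phase. Free energy comes next, as a 27.0 kcal/mol barrier above the reactant at its lowest located minimum, in free energy (harmonic, 1 atm) at ωB97M-V/def2-TZVP//B3LYP-D3(BJ)/def2-SVP in the gas phase. The treatment of low modes brings a 26.9 kcal/mol barrier above the reactant at its lowest located minimum, in free energy (low modes after Grimme, 1 atm) at ωB97M-V/def2-TZVP//B3LYP-D3(BJ)/def2-SVP in the gas phase. Moving the standard state brings a 27.0 kcal/mol barrier above the reactant at its lowest located minimum, in free energy (harmonic, 1 M) at ωB97M-V/def2-TZVP//B3LYP-D3(BJ)/def2-SVP in the gas phase. With both choices applied, the figure is a 26.9 kcal/mol barrier above the reactant at its lowest located minimum, in free energy (low modes after Grimme, 1 M) at ωB97M-V/def2-TZVP//B3LYP-D3(BJ)/def2-SVP in the gas phase.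

Now the structures stay fixed and the method that evaluates their energies changes. With the saddle point and the minima on both sides kept as optimised at B3LYP-D3(BJ)/def2-SVP, the barrier in electronic energy above the reactant at its lowest located minimum in the gas phase comes to 25.4 kcal/mol at B3LYP-D3(BJ)/def2-SVP, 30.9 kcal/mol at M06-2X/6-31G(d), 28.1 kcal/mol at M06-2X/def2-TZVP, 27.7 kcal/mol at ωB97X-D/def2-SVP and 28.6 kcal/mol at ωB97M-V/def2-TZVP. Three of these levels can be set against the level of the geometry itself. With B3LYP-D3(BJ)/def2-SVP as the reference, M06-2X/6-31G(d)//B3LYP-D3(BJ)/def2-SVP gives a barrier, counted from the reactant at its lowest located minimum, that is 5.5 kcal/mol higher, in electronic energy in the gas phase. Next in that comparison, with B3LYP-D3(BJ)/def2-SVP as the reference, M06-2X/def2-TZVP//B3LYP-D3(BJ)/def2-SVP gives a barrier, counted from the reactant at its lowest located minimum, that is 2.7 kcal/mol higher, in electronic energy in the gas phase. The third entry is this: with B3LYP-D3(BJ)/def2-SVP as the reference, ωB97X-D/def2-SVP//B3LYP-D3(BJ)/def2-SVP gives a barrier, counted from the reactant at its lowest located minimum, that is 2.3 kcal/mol higher, in electronic energy in the gas phase.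

The step leads to the dienol `C=C(C)/C(=C\O)c1ccc(Br)cc1`. The path ends with a reaction energy that comes to 6.8 kcal/mol between the minima at the two ends of the path, in electronic energy at ωB97M-V/def2-TZVP//B3LYP-D3(BJ)/def2-SVP in the gas phase. The two species have a reaction energy that comes to 6.8 kcal/mol between the reactant and the product, each at its lowest located minimum, in electronic energy at ωB97M-V/def2-TZVP//B3LYP-D3(BJ)/def2-SVP in the gas phase. The reference level yields a reaction energy that comes to 8.0 kcal/mol between the minima at the two ends of the path, in electronic energy at B3LYP-D3(BJ)/def2-SVP in the gas phase. The blind forecast of 9.0 kcal/mol for the reaction energy in electronic energy between the reactant and the product, each at its lowest located minimum at ωB97M-V/def2-TZVP//B3LYP-D3(BJ)/def2-SVP in the gas phase was 2.2 kcal/mol too high.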